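Which bonds change in the step `C[C:1](C)=[S+:8][O-:4].Fc1c(F)c(F)c([C:7]#[CH:2])c(F)c1F>>C[C:1]1(C)[S:8][O:4][CH:2]=[C:7]1c1c(F)c(F)c(F)c(F)c1F`, and how high is its barrier?

The ring in which the bonds change holds five atoms at the saddle point: C1, S8 and O4 of one partner, C2 and C7 of the other. The sulfur compound `C[C:1](C)=[S+:8][O-:4]` is a chain of three atoms. C1 carries two methyl groups and a double bond to S8, and S8, with a formal positive charge, carries O4, with a formal negative charge. The other partner, `[CH:2]#[C:7]c1c(F)c(F)c(F)c(F)c1F`, is a terminal alkyne: C7 carries the pentafluorophenyl group, C2 carries the hydrogen, and a triple bond joins them.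

The ends of the chain are C1 and O4, and these are the atoms that meet the alkyne. C1 joins C7, so the carbon with the two methyl groups comes to stand next to the carbon with the pentafluorophenyl group. O4 joins C2, so the oxygen comes to stand on the carbon that keeps its hydrogen. Two bonds form, C1-C7 and O4-C2. C1-S8 drops to a single bond, and C7-C2 drops to a double bond. S8-O4 is drawn as a single bond on both sides, and S8 keeps its two neighbours, C1 and O4.

The product `C[C:1]1(C)[S:8][O:4][CH:2]=[C:7]1c1c(F)c(F)c(F)c(F)c1F` holds every atom of the two partners, and both formal charges are absent from it. Its ring, as drawn, runs C1, S8, O4, C2, C7 and back to C1. C1 now has four neighbours, and O4 has two.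

Energies are electronic, at B3LYP-D3(BJ)/def2-SVP; the barrier is counted from the complex of the two partners; each number in a solvent rests on single points at the gas-phase geometries and is set against the gas phase; 0.5 kcal/mol or less counts as about the same. The calculation gives this step a barrier of 19.9 kcal/mol in the gas phase. With the conductor-like model, acetonitrile raises the barrier by 1.9 kcal/mol; toluene raises it by 0.9 kcal/mol. With SMD, acetonitrile raises the barrier by 1.5 kcal/mol; toluene raises it by 0.4 kcal/mol: the second counts as about the same as in the gas phase. The conductor-like model and SMD lie within 0.5 kcal/mol of each other in the barrier, for each solvent. The charges are IAO charges. The labelled atoms are C1, the carbon with the two methyl groups; S8, the sulfur; O4, the oxygen; C2, the alkyne carbon with the hydrogen; and C7, the alkyne carbon with the pentafluorophenyl group: C1-C7 and O4-C2 are the new bonds, C1-S8 drops to a single bond and C7-C2 drops to a double bond. At the transition state the labelled atoms bear 0.47 e less charge, signs aside, than at the reactant end of the path. In every 100 steps computed alike whose labelled atoms bear over 0.10 e less charge, signs aside, at the transition state, acetonitrile in the conductor-like model lowers the barrier in 31, raises it in 33 and leaves it about the same in 36: this step belongs to the 33 with the higher barrier; in SMD acetonitrile raises this step's barrier. Oxidised sulfur needs a larger basis than def2-SVP. With the geometries unchanged, a better level, ωB97M-V/def2-TZVP, gives this step a gas-phase barrier of 28.1 kcal/mol.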